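Here is my molecule. `COC(=O)C1[C@H](c2ccc(cc2Cl)F)N=C(c2nccs2)NC=1[CH2:6][N:3]1[C@@H:5]([CH2:8][NH:1][CH2:2][CH2:7]1)[C:9](=O)O`

I enter at the methyl ester. It sits on a dihydropyrimidine ring. That ring also bears a thiazole and a chlorofluorophenyl group, and I leave both behind. The ring carbon beside the ester-bearing carbon holds the methylene C6. I follow C6 to N3, and now I am in the piperazine. I go round it: N3-C5, C5-C8, C8-N1, N1-C2, C2-C7, C7-N3. C5 holds the acid carbon C9. N1 holds H1. C7-C2-N1-C8-C5-N3 is the moving part, and everything else rides along. What happens here is a piperazine ring passing out of its chair. I pin down the start. The chair is the one in which H1 on N1 is axial, C9 on C5 is equatorial and C6 on N3 is axial. Whether this chair is the lower of the two was not computed. The neural network potential OrbMol v2 yielded geometries and energies.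

The forecaster, given only the drawing and the motion, took a cyclohexane-like chair as the baseline, softened a little by the ring's nitrogens with their shorter bonds and reduced eclipsing. H1 on N1 was judged small, its axial seat almost free, which made N1 a flexible hinge that eased passage. The large methylene arm C6 on N3 looked strained in its axial seat, pressed by syn-axial contacts, and twisting was thought to carry it to a more open, pseudo-equatorial place, lowering both the barrier and the end energy. The acid C9, equatorial and gauche to C6, was seen as a place where some crowding might return once that dihedral changed. Any hydrogen bond from the acid hydroxyl or the neighbouring dihydropyrimidine ring's hydrogen to the N3 lone pair was taken to survive in weakened form, offsetting part of the relief, while such contacts in the gas phase could also stabilise the twist form a little. Weighing all this, the forecaster settled on a barrier a little below the parent ring's value and a twist-boat somewhat above the start.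

Now I turn to the calculation. I want the shape first. From the chair the ring goes over to a twist-boat. The ring's puckering amplitude is 0.53 Å in the chair, 0.55 Å at the top and 0.78 Å in the twist-boat. I follow the hinge atom as well. The angle sum at N1 reads 349° at the top, against about 330° in the chair and about 335° in the twist-boat. Then I want the energy. Barriers start from the first minimum, in gas-phase electronic energy. I read a climb of 10.6 kcal/mol to the saddle point. The path started from one starting conformer. I hold that against the forecast. The forecast of 9.5 kcal/mol for the barrier turned out 1.1 kcal/mol too low. The potential was built to copy ωB97M-V in def2-TZVPD. Next I set the end against the start. Counted from the start, the final form is 5.0 kcal/mol higher. I also log 5.6 kcal/mol for the reverse step. The guess for the end minus the start, 4.5 kcal/mol, proved 0.5 kcal/mol too low. That closes my ledger for this step. The other chair lies beyond this step and was left out.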